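`CC(=O)[C@@H:3]1[CH:4]=[CH:2][CH2:6][O:1][S@@:8]1=O`

Trust nothing that cannot be pointed at, and start with the ring as drawn. C3 carries an acetyl group and a hydrogen, and it is bonded to S8 and to C4. S8 carries an oxygen outside the ring and is bonded to O1 inside it. O1 is bonded to C6, a methylene carbon, and C6 is bonded to C2. C2 and C4 share the one carbon-carbon double bond of the ring. That closes a ring of six atoms: C3, C4, C2, C6, O1 and S8.

The step in question is `CC(=O)[C@@H:3]1[CH:4]=[CH:2][CH2:6][O:1][S@@:8]1=O>>CC(=O)/[CH:3]=[CH:4]/[CH:2]=[CH2:6].O=[S:8]=[O:1]`. The step drawn here, read from left to right, is a retro-hetero-Diels-Alder loss of sulfur dioxide from a sultine to a diene.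

Check the drawing on each side, atom by atom. C3-S8 breaks and C6-O1 breaks. On the right, C3-C4 rises to a double bond, C2-C6 rises to a double bond, C4-C2 drops to a single bond, and O1-S8 rises to a double bond. The acetyl group stays on C3. The two oxygens of the sulfur dioxide on the right are O1 and the oxygen that stood outside the ring.

The drawing says which bonds change; it gives no energy and no distance. For those, the calculation has to be questioned. The optimised transition state is endo, with the acetyl carbonyl group s-trans to the forming C3-C4 double bond, and the reacting atoms form a ring of six atoms in it.

What follows is electronic energy at B3LYP-D3(BJ)/def2-SVP in the gas phase wherever nothing else is named, with each barrier counted from the minimum at the reactant end of the path. By bond order is meant the Wiberg bond order in the IAO basis, by charge the IAO charge. The path has a single stage.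

Take C3-S8 and C6-O1 at a point on the climb: how long are they, and what bond orders do they have? 26% into the stretch of the path in which the bonds change, the electronic energy at B3LYP-D3(BJ)/def2-SVP in the gas phase stands at 4.9 kcal/mol above the minimum at the reactant end of the path; C3-S8 is 2.00 Å long (bond order 0.69), C6-O1 is 1.46 Å long (0.90).

Next, the saddle point itself. Where does the transition state lie? The transition state lies at 60% of the stretch of the path in which the bonds change. And how high does it stand? The calculation finds a barrier of 17.1 kcal/mol in electronic energy above the minimum at the reactant end of the path at B3LYP-D3(BJ)/def2-SVP in the gas phase. Beside it stands a barrier of 22.9 kcal/mol in electronic energy above the minimum at the reactant end of the path at ωB97M-V/def2-TZVP//B3LYP-D3(BJ)/def2-SVP in the gas phase.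

How far have the bond changes come at this saddle point? Judged by how far the bond changes have come at the transition state, 56% on average (under 40% early, over 60% late), the transition state is central; the per cent of the stretch says where it lies on the way, which is another measure.

Now back to C3-S8 and C6-O1 at the same place: what lengths and bond orders do they have? 60% into the stretch of the path in which the bonds change, the electronic energy at B3LYP-D3(BJ)/def2-SVP in the gas phase stands at 17.1 kcal/mol above the minimum at the reactant end of the path; C3-S8 is 2.38 Å long (bond order 0.33), C6-O1 is 1.88 Å long (0.46).

The point at 60% of that stretch is not the path's end: its energy stands 11.5 kcal/mol above the minimum at the product end of the path. The step carries a 5.6 kcal/mol reaction energy in electronic energy between the minima at the two ends of the path at B3LYP-D3(BJ)/def2-SVP in the gas phase.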